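In `C[N:3]1CC(O)[CH2:8]1` the nitrogen N3 sits in a four-membered ring, carries a methyl group and is bonded directly to the ring carbon C8. C8 holds the hydrogen H8, and its other ring neighbour bears a hydroxyl group. The product `C[NH+:3]1C[C@H](O)[CH-:8]1` is drawn with H8 on a positively charged N3 next to a negatively charged C8. Two bonds change: C8-H8 breaks and N3-H8 forms. N3 and C8 are joined to each other, so the reacting atoms make a ring of three at the transition state.

From the structures the forecaster expected a very costly shift. The hydrogen would have to bridge two bonded atoms, unable to reach a linear arrangement, and the forecaster reasoned that its link to carbon would have to stretch well in advance of any engagement by the nitrogen lone pair. The charge-separated product would have no surroundings to stabilise it, and the hydroxyl and methyl groups should give only slight help. For the bridged geometry the forecaster expected a clearly stretched link from carbon to the hydrogen and a still long contact from nitrogen to it, and reasoned that such a stretch should degrade a bond more than the corresponding approach builds one.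

What does the saddle point look like at B3LYP-D3(BJ)/def2-SVP in the gas phase? The calculation gives N3-H8 at 1.15 Å and C8-H8 at 1.39 Å at the transition state. For the forming bond, the forecast of 1.30 Å for N3-H8 came out 0.15 Å too long, which counts as a hit. For the breaking bond, the forecast of 1.42 Å for C8-H8 came out 0.03 Å too long, which counts as a hit. How far has each bond come? By bond order, N3-H8 has come 58% of the way from its reactant to its product Wiberg bond order, and C8-H8 has come 63% of the way from its reactant to its product Wiberg bond order. On the comparison of the two, the blind forecast that C8-H8 would be further along than N3-H8 at the transition state stays open: the calculation does not settle it. As for its place on the path, this is a late transition state. What does the step cost? This level gives a barrier of 73.7 kcal/mol in electronic energy above the minimum at the reactant end of the path, and the step ends at a reaction energy of 52.1 kcal/mol in electronic energy. On the height, the forecast of 68.0 kcal/mol for the barrier in electronic energy came out 5.7 kcal/mol too low.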